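In `CC[c:7]1[n:3][n:5][cH:9][n:8][n:1]1.[CH:2]#[CH:10]>>CC[C@@:7]12[N:3]=[N:5][C@@H:9]([N:8]=[N:1]1)[CH:10]=[CH:2]2`, an ethyl group sits on C7 of the ring and one hydrogen on C9. The ring on the left has six atoms, four of them nitrogen. Each of the two ring carbons has two nitrogens beside it: N1 and N3 flank C7, N5 and N8 flank C9. These four nitrogens carry no group at all. In the other partner, C2 and C10 share the triple bond and carry one hydrogen each, with nothing else on either carbon.

The step drawn here, read from left to right, is a Diels-Alder reaction of an azine with an alkyne.

Two bonds form as drawn, C7-C2 and C9-C10. They tie the two alkyne carbons to the ring carbons that lie opposite each other in the ring. In the drawing on the right, C7 and C9 are bridgeheads joined by three bridges of two atoms each: N3 and N5, N1 and N8, C2 and C10. N3-N5 and N1-N8 rise to double bonds in that drawing, C7-N1, C7-N3, N5-C9 and N8-C9 drop to single bonds, and C2-C10 stands as a double bond there. The ethyl group stays on C7, and the hydrogen stays on C9.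

All that comes next stands in one setting: the level is B3LYP-D3(BJ)/def2-SVP in the gas phase, the energies are given in electronic energy and a barrier is counted from the complex of the two partners, unless something else is named. Likewise, bond orders are Wiberg bond orders in the IAO basis.

What separates C7 from C2 and C9 from C10 near the start of the stretch? 4% into the stretch of the path in which the bonds change, the electronic energy at B3LYP-D3(BJ)/def2-SVP in the gas phase stands at 8.7 kcal/mol above the complex of the two partners; C7-C2 is 2.58 Å long (bond order 0.06), C9-C10 is 2.60 Å long (0.06).

Where does the transition state lie on this path? The transition state is reached at 42% of the stretch of the path in which the bonds change. How high is it? Its height is a barrier of 18.2 kcal/mol in electronic energy above the complex of the two partners at B3LYP-D3(BJ)/def2-SVP in the gas phase. Beside it stands a barrier of 20.9 kcal/mol in electronic energy above the complex of the two partners at ωB97M-V/def2-TZVP//B3LYP-D3(BJ)/def2-SVP in the gas phase.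

Is this transition state early or late? Early or late is judged here by the bond orders: on average the two forming bonds have come 31% of their way at the transition state (early under 40%, late over 60%), which makes it early; the place on the way, in per cent of the stretch, is a second measure. The path runs in one stage.

C7, C2, C9 and C10 are again the atoms to look at. 49% into the stretch of the path in which the bonds change, the electronic energy at B3LYP-D3(BJ)/def2-SVP in the gas phase stands at 17.5 kcal/mol above the complex of the two partners; C7-C2 is 2.12 Å long (bond order 0.40), C9-C10 is 2.09 Å long (0.42). At 49% of that stretch the path is not yet at its end: the energy there lies 54.8 kcal/mol above the minimum at the product end of the path. The step has a reaction energy that comes to -37.3 kcal/mol in electronic energy between the minima at the two ends of the path at B3LYP-D3(BJ)/def2-SVP in the gas phase.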